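In `C=CC[N+:6](=[CH2:5])[O-:2].O=C1OC[CH:1]=[CH:4]1>>C=CC[N:6]1[CH2:5][C@@H:4]2C(=O)OC[C@@H:1]2[O:2]1`, an allyl group sits on N6 of the nitrone; in `CC[N+:6](=[CH2:5])[O-:2].O=C1OC[CH:1]=[CH:4]1>>CC[N:6]1[CH2:5][C@@H:4]2C(=O)OC[C@@H:1]2[O:2]1`, an ethyl group sits on the same atom, and nothing else in the two reactions differs. N6 stands between C5 and O2, the two nitrone atoms that gain new bonds. The partner in both reactions is the unsaturated lactone `O=C1[CH:4]=[CH:1]CO1`, and its ring double bond C4-C1 is the site of attack. C4 carries the carbonyl group of the lactone, and C1 carries the ring methylene group attached to the ring oxygen. Two bonds form, C5-C4 and O2-C1, while C4-C1 and C5-N6 each drop to a single bond. In the product `C=CC[N:6]1[CH2:5][C@@H:4]2C(=O)OC[C@@H:1]2[O:2]1`, N6, C5, C4, C1 and O2 make up a new five-membered ring that shares C4-C1 with the lactone. The varied group thus stands on an atom that gains no new bond, directly next to both atoms that do.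

The forecaster reasoned that a group in this position should affect the barrier only weakly and indirectly. It reasoned that the double bond of the allyl group should draw slightly on the electrons of the nitrone and that this would raise the allyl barrier a little. A dispersive contact between that double bond and the lactone ring would lower the allyl barrier in the endo approach. The forecaster concluded that these effects would balance and that the two barriers would come out about the same.

Unless something else is named, an energy here is an electronic energy at ωB97M-V/def2-TZVP on geometries from B3LYP-D3(BJ)/def2-SVP in the gas phase, and a barrier is counted from the separated molecules. The blind forecast that the two barriers would come out about the same does not hold: the barrier in electronic energy above the separated molecules at ωB97M-V/def2-TZVP//B3LYP-D3(BJ)/def2-SVP in the gas phase for the ethyl member, 8.9 kcal/mol, is higher than that for the allyl member, 7.2 kcal/mol. For the size of the gap, the blind forecast of 0.4 kcal/mol for the gap between the two barriers in electronic energy above the separated molecules at ωB97M-V/def2-TZVP//B3LYP-D3(BJ)/def2-SVP in the gas phase came out 1.3 kcal/mol too small. Read from one member to the other in the calculation, the barrier in electronic energy above the separated molecules at ωB97M-V/def2-TZVP//B3LYP-D3(BJ)/def2-SVP in the gas phase of the allyl member lies 1.7 kcal/mol below that of the ethyl member.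

For the transition states, by bond order is meant the Wiberg bond order in the IAO basis, at B3LYP-D3(BJ)/def2-SVP. Each transition state is endo, with the reacting atoms in a ring of five atoms. The varied group stands beside C5 and O2, and the question for each member is how C5-C4 compares with O2-C1. At the transition state of the allyl member, O2-C1 and C5-C4 are about equally far along, and at the transition state of the ethyl member, O2-C1 and C5-C4 are about equally far along. Set side by side, the two members are about the same in the C5-C4 distance, the O2-C1 distance, the mean share of their change in bond order that the two forming bonds have made and the synchronicity, all at the transition state. On the position along the path, the transition state is central in both members.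

Where the step ends, the calculation finds that the reaction energy in electronic energy between the separate, relaxed molecules of the two sides at ωB97M-V/def2-TZVP//B3LYP-D3(BJ)/def2-SVP in the gas phase for the ethyl member, -34.7 kcal/mol, and that for the allyl member, -34.4 kcal/mol, are about the same. Finally, in the same calculation, the barrier in electronic energy above the separated molecules at B3LYP-D3(BJ)/def2-SVP in the gas phase for the allyl member, 1.4 kcal/mol, is lower than that for the ethyl member, 3.6 kcal/mol.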